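`C[C:5]1=[C:8](C)[CH2:6][N:3]=[N:2][CH2:1]1>>C[C:5]([C:8](C)=[CH2:6])=[CH2:1].[N:3]#[N:2]`

`C[C:5]1=[C:8](F)[CH2:6][N:3]=[N:2][CH2:1]1>>C[C:5]([C:8](F)=[CH2:6])=[CH2:1].[N:3]#[N:2]`

Taken from left to right as drawn, the one reaction is a retro-Diels-Alder loss of dinitrogen from a 3,6-dihydropyridazine to a diene and so is the other.

The one change between the structures lies at C8, which bears a methyl group in the methyl member and a fluoro group in the fluoro member. On the left-hand side of both members stands one molecule, a six-membered ring with two adjacent nitrogen atoms. On the right-hand side stand two molecules: dinitrogen, made up of N2 and N3, and a diene whose carbon chain is C1, C5, C8, C6. The bonds C6-N3 and C1-N2 break. C6-C8 rises to a double bond, C5-C1 rises to a double bond, N2-N3 rises to a triple bond, and C8-C5 drops to a single bond. On each side the changed group sits on C8 itself, an atom whose bonds change, and on the right-hand side C8 is an inner carbon of the diene.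

Reaction energies are ranked with their signs, the more negative being the lower, and not ranked at 1.0 kcal/mol or less apart; what is compared throughout is the electronic reaction energy at B3LYP-D3(BJ)/def2-SVP; one definition serves both members: right-hand side less left-hand side, taken between the separate, relaxed molecules of the two sides; reactants and products keep their gas-phase structures, and the solvent model is applied to these in a single-point calculation. For the reaction energy in the gas phase the calculation returns -30.3 kcal/mol for the methyl member and -33.4 kcal/mol for the fluoro member; the fluoro member's reaction energy is the lower of the two, by 3.1 kcal/mol. The methyl member has a reaction energy of -26.4 kcal/mol in a conductor-like polarizable continuum model of acetonitrile, the fluoro member one of -30.0 kcal/mol; the difference comes to 3.6 kcal/mol, and the lower value belongs to the fluoro member. On paper, the fluoro member's reaction forwards and the methyl member's backwards add up to an exchange, whose energy is the fluoro member's reaction energy less the methyl member's. As the medium changes, the methyl member's reaction energy shifts by +3.9 kcal/mol, the fluoro member's by +3.4 kcal/mol: the difference goes from -3.1 kcal/mol to -3.6 kcal/mol, a change of 0.5 kcal/mol. In this class, where 315 pairs of 253 reactions are counted, this change of medium shifts a reaction energy by 3.2 kcal/mol and the difference within a pair by 0.4 kcal/mol, median sizes; in eight pairs out of ten the difference changes by at most 0.8 kcal/mol; a lower member can be named in the gas phase in 240 pairs: in the conductor-like model of acetonitrile the same member is lower in 221, the other in 1, and the call is too close in 18; that count includes this pair. In the case of one more pair from this class, estimate the difference in the conductor-like model of acetonitrile by the one in the gas phase; eight times out of ten the two lie within 0.8 kcal/mol; the ranking is kept in 221 of 240 ranked pairs; single reaction energies are shifted at least twice as much, 3.2 kcal/mol against 0.4 kcal/mol in the median; whether the continuum model is right in itself, these counts do not say. Held against that rule, this pair's difference changes by 0.5 kcal/mol, within the rule's 0.8 kcal/mol; the ranking is the same both times: the fluoro member lies lower in the gas phase and in the conductor-like model of acetonitrile.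

How often such an estimate holds was counted on some computed cases of the class; for further cases it may hold less often.

On the same geometries the more reliable ωB97M-V/def2-TZVP gives gas-phase reaction energies of -36.0 kcal/mol for the methyl member and -38.9 kcal/mol for the fluoro member.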